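Read as drawn, `CS[C:7]([CH2:1][CH2:3][CH:4]=[CH2:6])=[CH2:2]` is a chain of six carbons with a vinyl group at one end and a second alkene at the other. The methylthio group sits on C7, the inner carbon of that second alkene, and on nothing else in the reacting array. C7 is bonded to the methylene C1 and doubly bonded to the methylene C2. C1 is joined to C3, C3 to C4, and C4 carries the terminal methylene C6. The rearrangement is `CS[C:7]([CH2:1][CH2:3][CH:4]=[CH2:6])=[CH2:2]>>CS[C:7](=[CH2:1])[CH2:2][CH2:6][CH:4]=[CH2:3]`. The new bond C6-C2 forms and C3-C1 breaks. C4-C3 rises to a double bond, as does C1-C7, while C6-C4 drops to a single bond, as does C7-C2. The product `C=CCCC(=C)SC` is written with the same plain structure as the starting diene; only the labels have moved, and sulfur remains on an alkene carbon on both sides.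

The fork lies in the shape of the transition state and in nothing else. Both paths change the same bonds, and in both the reacting atoms form a ring of six atoms. One path goes by the name chair, the other by the name boat.

From the structures alone, the forecaster reasoned that the methylthio group would act alike in both shapes, since it was thought to occupy an inner position of the array and not a terminal one. The forecaster argued that the difference between the shapes should therefore be the intrinsic one of a six-membered cyclic array. It reasoned that the boat would suffer from eclipsing of its two three-carbon fragments and from repulsion between C4 and C7. The forecaster thought that the sulfur lone pairs might touch the opposite fragment in the boat, but expected this to matter less. The forecaster expected that the chair path would have the lower barrier, with a gap like that of an unsubstituted parent, perhaps trimmed by a loosening that sulfur might bring.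

For the energies a convention is needed: what follows is electronic energy at ωB97M-V/def2-TZVP on geometries from B3LYP-D3(BJ)/def2-SVP in the gas phase wherever nothing else is named, with each barrier counted from the reactant at its lowest located minimum. On the question of which shape: the blind forecast that the chair path would have the lower barrier holds: the barrier in electronic energy above the reactant at its lowest located minimum at ωB97M-V/def2-TZVP//B3LYP-D3(BJ)/def2-SVP in the gas phase on the boat path, 44.6 kcal/mol, is higher than that on the chair path, 37.0 kcal/mol. The blind forecast of 6.0 kcal/mol for the gap by which the chair path would lie below the other, both barriers taken in electronic energy above the reactant at its lowest located minimum at ωB97M-V/def2-TZVP//B3LYP-D3(BJ)/def2-SVP in the gas phase, came out 1.6 kcal/mol too small, which counts as a hit.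

Set against each other from the common zero, the barrier in electronic energy above the reactant at its lowest located minimum at ωB97M-V/def2-TZVP//B3LYP-D3(BJ)/def2-SVP in the gas phase of the boat path lies 7.6 kcal/mol above that of the chair path. In the calculation, the chair path is favoured over the boat path, of the paths computed. The two ends of the reaction are the same molecule, and the reaction energy in electronic energy between the separate, relaxed molecules of the two sides at ωB97M-V/def2-TZVP//B3LYP-D3(BJ)/def2-SVP in the gas phase on the chair path, 0.0 kcal/mol, and that on the boat path, 0.0 kcal/mol, are about the same.

What sets the two saddle points apart is a matter of bonds and charges, and here by bond order is meant the Wiberg bond order in the IAO basis, by charge the IAO charge, at B3LYP-D3(BJ)/def2-SVP. As to the position along the path, the transition state is central in both paths. The paths also share some features: the two paths are about the same in the mean share of their change in bond order that the two forming and breaking bonds have made and the charge on C6, all at the transition state. The evenness with which the six bonds change is another matter: the synchronicity at the boat transition state, 0.92, is larger than that at the chair transition state, 0.69. Within the chair, C6-C2 is further along than C3-C1 at the chair transition state. The charges on the methylene carbons beside C7 can be set side by side as well. The chair saddle point shows a charge of -0.26 e on C1 at the chair transition state and a charge of -0.26 e on C2, along with a charge of -0.24 e on C3. The boat saddle point shows a charge of -0.29 e on C1 at the boat transition state, a charge of -0.28 e on C2 and a charge of -0.26 e on C3. For the atom that is released from C3, the charge on C1 at the boat transition state, -0.29 e, is more negative than that at the chair transition state, -0.26 e. How the two barriers stand at the level of the geometries themselves remains to be said: the barrier in electronic energy above the reactant at its lowest located minimum at B3LYP-D3(BJ)/def2-SVP in the gas phase on the chair path, 31.8 kcal/mol, is lower than that on the boat path, 38.5 kcal/mol.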